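`COC(=O)C[C:4]1=[C:1](C)[CH2:9][N:6]=[N:7][CH2:5]1`

What changes when the group on C4 of this ring is swapped, and how does the loss of nitrogen respond?

Start with the one change. `COC(=O)C[C:4]1=[C:1](C)[CH2:9][N:6]=[N:7][CH2:5]1` carries a (methoxycarbonyl)methyl group on C4, and `CCOC(=O)[C:4]1=[C:1](C)[CH2:9][N:6]=[N:7][CH2:5]1` carries an ethoxycarbonyl group on the same atom; the rest of the ring, with its methyl group on C1, is the same in both.

Now read the reaction off the drawing, here for the first of the two: `COC(=O)C[C:4]1=[C:1](C)[CH2:9][N:6]=[N:7][CH2:5]1>>COC(=O)C[C:4]([C:1](C)=[CH2:9])=[CH2:5].[N:6]#[N:7]`. C9-N6 and C5-N7 break, N6 and N7 leave as a molecule of nitrogen, and the carbon skeleton stays behind as a diene. C1-C4 drops to a single bond, while C9-C1 and C4-C5 each rise to a double bond and N6-N7 rises to a triple bond. The varied group therefore sits directly on an atom of the reacting skeleton: C4 has its double bond moved from one neighbour to the other, and one of those neighbours, C5, is a carbon that loses its bond to nitrogen.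

Three things are open. Does the barrier respond to the swap? Do the two breaking bonds keep the same pace in both rings? Does the end of the step shift?

Take the barrier. Here barriers are counted from the reactant at its lowest located minimum; unless something else is named they are given in electronic energy, in the gas phase, at ωB97M-V/def2-TZVP//B3LYP-D3(BJ)/def2-SVP. In the calculation, going from the ethoxycarbonyl member to the (methoxycarbonyl)methyl member raises the barrier in electronic energy above the reactant at its lowest located minimum at ωB97M-V/def2-TZVP//B3LYP-D3(BJ)/def2-SVP in the gas phase by 1.1 kcal/mol, from 14.2 kcal/mol to 15.3 kcal/mol.

Next, look inside each transition state, bond by bond. For this, bond orders are Wiberg bond orders in the IAO basis, at B3LYP-D3(BJ)/def2-SVP.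

C5 is the neighbour of C4, where the group sits. The bond to look at now is C5-N7. How far has it travelled in each ring? The share of its change in bond order that C5-N7 has made at the transition state of the (methoxycarbonyl)methyl member, 40%, is larger than that at the transition state of the ethoxycarbonyl member, 33%.

Then comes C9-N6, whose carbon C9 is bonded to C1, the other carbon of the ring double bond. The share of its change in bond order that C9-N6 has made at the transition state of the ethoxycarbonyl member, 46%, is larger than that at the transition state of the (methoxycarbonyl)methyl member, 40%. Within a single ring, C5-N7 and C9-N6 are about equally far along at the transition state of the (methoxycarbonyl)methyl member.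

What do the two breaking bonds do on average? The mean share of their change in bond order that the two breaking bonds have made at the transition state of the ethoxycarbonyl member, 40%, and that at the transition state of the (methoxycarbonyl)methyl member, 40%, are about the same.

How evenly do they change? The synchronicity at the transition state of the ethoxycarbonyl member, 0.84, is smaller than that at the transition state of the (methoxycarbonyl)methyl member, 1.00.

Where on the path does each transition state stand? The transition state is early in both members.

And where does the step end? The calculation finds that the reaction energy in electronic energy between the separate, relaxed molecules of the two sides at ωB97M-V/def2-TZVP//B3LYP-D3(BJ)/def2-SVP in the gas phase for the (methoxycarbonyl)methyl member, -35.2 kcal/mol, is lower than that for the ethoxycarbonyl member, -31.8 kcal/mol.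

What of the level used for the geometries? The (methoxycarbonyl)methyl ring has a barrier for the (methoxycarbonyl)methyl member of 12.1 kcal/mol in electronic energy above the reactant at its lowest located minimum at B3LYP-D3(BJ)/def2-SVP in the gas phase. The ethoxycarbonyl ring has a barrier for the ethoxycarbonyl member of 11.1 kcal/mol in electronic energy above the reactant at its lowest located minimum at B3LYP-D3(BJ)/def2-SVP in the gas phase.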